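What stands around the atoms that will react? The reactant `COc1ccc([C:7]2=[C:3](Cl)[C:6](=O)[C:9](=[O:1])[N:5]2C)cc1` holds a five-membered ring. C9 carries O1 as a carbonyl group and is bonded to N5 and C6. N5 bears a methyl group, C6 bears a second carbonyl oxygen, C3 bears chlorine, and C7 bears a para-methoxyphenyl group. Which bonds have to go? The reaction as drawn is `COc1ccc([C:7]2=[C:3](Cl)[C:6](=O)[C:9](=[O:1])[N:5]2C)cc1>>COc1ccc(/[C:7]([C:3](Cl)=[C:6]=O)=[N:5]\C)cc1.[C-:9]#[O+:1]`. The step drawn here, read from left to right, is a loss of carbon monoxide from a pyrrole-2,3-dione to an imidoylketene. N5-C9 and C9-C6 break, so C9 departs with O1. In the open chain, N5-C7 rises to a double bond, C6-C3 rises to a double bond and C3-C7 drops to a single bond.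

What should this cost? The forecaster reasoned that the nitrogen lone pair would push electron density into the breaking N5-C9 bond. It thought that the aryl group on C7 would stabilise the developing imine, and, mistakenly, that the chlorine on C3 would mildly stabilise the ketene end, whereas chlorine is known to destabilise a ketene. On that reasoning, these effects should ease the climb. The forecaster argued that two bonds at C9 would still have to be cleaved in one motion. And the balance of the whole step? The forecaster judged it unfavourable: an amide carbon-nitrogen bond and a carbon-carbon bond would be lost. The gains it expected were the carbon monoxide triple bond, a ketene and an imine, and it reasoned that the products should lie above the reactant.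

Before any figure can be weighed, its terms have to be fixed. Energies are given in electronic energy at ωB97M-V/def2-TZVP//B3LYP-D3(BJ)/def2-SVP in the gas phase, unless something else is named, and a barrier is counted from the reactant at its lowest located minimum. How high is the saddle point, then? The calculation gives the step a barrier of 48.2 kcal/mol in electronic energy above the reactant at its lowest located minimum at ωB97M-V/def2-TZVP//B3LYP-D3(BJ)/def2-SVP in the gas phase. The blind forecast of 37.0 kcal/mol for the barrier in electronic energy above the reactant at its lowest located minimum at ωB97M-V/def2-TZVP//B3LYP-D3(BJ)/def2-SVP in the gas phase was 11.2 kcal/mol too low.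

Does that figure survive a change of method? Keeping the structures of the saddle point and of the minima on both sides as B3LYP-D3(BJ)/def2-SVP gave them, the barrier in electronic energy above the reactant at its lowest located minimum in the gas phase is 51.6 kcal/mol at B3LYP-D3(BJ)/def2-SVP, 46.7 kcal/mol at B3LYP-D3(BJ)/def2-TZVP, 51.1 kcal/mol at M06-2X/6-31G(d), 49.0 kcal/mol at M06-2X/def2-TZVP and 48.2 kcal/mol at ωB97M-V/def2-TZVP. Each of the other levels can now be set against the one that made the geometries. Going from B3LYP-D3(BJ)/def2-SVP to B3LYP-D3(BJ)/def2-TZVP//B3LYP-D3(BJ)/def2-SVP, in electronic energy in the gas phase, lowers the barrier, counted from the reactant at its lowest located minimum, by 4.9 kcal/mol, and going from B3LYP-D3(BJ)/def2-SVP to M06-2X/def2-TZVP//B3LYP-D3(BJ)/def2-SVP, in electronic energy in the gas phase, lowers the barrier, counted from the reactant at its lowest located minimum, by 2.6 kcal/mol. Going from B3LYP-D3(BJ)/def2-SVP to M06-2X/6-31G(d)//B3LYP-D3(BJ)/def2-SVP, in electronic energy in the gas phase, moves the barrier, counted from the reactant at its lowest located minimum, by 0.5 kcal/mol, which counts as about the same.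

What does a surrounding continuum do to the barrier? Going from the gas phase to a conductor-like polarizable continuum model of toluene at B3LYP-D3(BJ)/def2-SVP, in electronic energy, raises the barrier, counted from the reactant at its lowest located minimum, by 3.1 kcal/mol, and going from the gas phase to the SMD (solvation model based on density) continuum model of toluene at B3LYP-D3(BJ)/def2-SVP, in electronic energy, raises the barrier, counted from the reactant at its lowest located minimum, by 4.9 kcal/mol. Going from the gas phase to a conductor-like polarizable continuum model of acetonitrile at B3LYP-D3(BJ)/def2-SVP, in electronic energy, raises the barrier, counted from the reactant at its lowest located minimum, by 5.8 kcal/mol, and going from the gas phase to the SMD (solvation model based on density) continuum model of acetonitrile at B3LYP-D3(BJ)/def2-SVP, in electronic energy, raises the barrier, counted from the reactant at its lowest located minimum, by 7.5 kcal/mol.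

Where does the step lead? The path carries a reaction energy of 44.1 kcal/mol in electronic energy between the minima at the two ends of the path at B3LYP-D3(BJ)/def2-SVP in the gas phase. It also carries a reaction energy of 35.0 kcal/mol in electronic energy between the minima at the two ends of the path at ωB97M-V/def2-TZVP//B3LYP-D3(BJ)/def2-SVP in the gas phase. The two sides show a reaction energy of 37.2 kcal/mol in electronic energy between the separate, relaxed molecules of the two sides at ωB97M-V/def2-TZVP//B3LYP-D3(BJ)/def2-SVP in the gas phase. The blind forecast of 14.0 kcal/mol for the reaction energy in electronic energy between the separate, relaxed molecules of the two sides at ωB97M-V/def2-TZVP//B3LYP-D3(BJ)/def2-SVP in the gas phase was 23.2 kcal/mol too low.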